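`COc1ccc([N:4]=[N+:8]=[N-:7])cc1.C[C:5]#[CH:6]`

Five atoms make up the ring in which the bonds change: N4, N8 and N7 from the azide chain, C5 and C6 from the alkyne. I read this the way I read any scheme: what goes in, what comes out, and which atoms get joined. The reaction as drawn is `COc1ccc([N:4]=[N+:8]=[N-:7])cc1.C[C:5]#[CH:6]>>COc1ccc(-[n:4]2[n:8][n:7][cH:6][c:5]2C)cc1`. As drawn, from left to right, this step is a 1,3-dipolar cycloaddition of an azide to an alkyne.

On the left sit two molecules. One is an aromatic ring with a methoxy group and, at the para position, a chain of three nitrogens. N4 is attached to the ring, N8 stands in the middle and carries the formal plus charge, and N7 stands at the tip and carries the formal minus charge. N4-N8 and N8-N7 are drawn as double bonds. The other molecule is a small alkyne: C5 carries the methyl group, C6 carries the hydrogen, and C5-C6 is drawn as a triple bond.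

On the right there is one molecule, with a five-membered ring of three nitrogens in a row and two carbons. Two bonds form to close it: N4-C5 and N7-C6. The aromatic ring stays on N4, the methyl group stays on C5 and the hydrogen stays on C6. The methoxy group is drawn unchanged on both sides.

That leaves plain things to ask of the calculation: how high the climb is, where the transition state lies, and what the distances in the ring look like at two points on the path. Before any numbers, the terms of the account: what follows is electronic energy at B3LYP-D3(BJ)/def2-SVP in the gas phase, with each barrier counted from the complex of the two partners, wherever nothing else is named. Also, by bond order is meant the Wiberg bond order in the IAO basis, by charge the IAO charge.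

How high is the climb? The calculation puts it at a barrier of 20.4 kcal/mol at B3LYP-D3(BJ)/def2-SVP in the gas phase, in electronic energy, above the complex of the two partners. Beside that stands a barrier of 25.2 kcal/mol at ωB97M-V/def2-TZVP//B3LYP-D3(BJ)/def2-SVP in the gas phase, in electronic energy, above the complex of the two partners.

Where does the transition state lie? The transition state comes at 28% of the stretch of the path in which the bonds change.

How far have the two forming bonds moved at the transition state? The two forming bonds have made 22% of their change in bond order at the transition state, on average: by that measure (under 40% early, over 60% late) it is early; where it lies on the way, in per cent of the stretch, is another measure. Along the path the bonds change in one stage.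

Now the atoms themselves, the pairs N4 with C5 and N7 with C6. 28% of the way along the stretch of the path in which the bonds change, the electronic energy at B3LYP-D3(BJ)/def2-SVP in the gas phase lies 20.4 kcal/mol above the complex of the two partners; N4-C5 measures 2.28 Å (bond order 0.24), N7-C6 measures 2.09 Å (0.34).

Stay with the same pairs, N4 with C5 and N7 with C6, at a second point. 73% of the way along that stretch, the energy lies at -17.7 kcal/mol; N4-C5 measures 1.82 Å (bond order 0.81), N7-C6 measures 1.53 Å (1.06).

At 73% of that stretch the path is not yet at its end: the energy there lies 46.6 kcal/mol above the minimum at the product end of the path. The step comes with a -64.3 kcal/mol reaction energy at B3LYP-D3(BJ)/def2-SVP in the gas phase, in electronic energy, between the minima at the two ends of the path.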